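`CC(=O)[CH:3]=[N+:2]=[N-:9].CC[C:5](C)=[CH2:1]`

Five atoms make the ring in which the bonds change, going round: C3, N2, N9, C1, C5. In the transition state, the acetyl carbonyl is s-trans to the reacting C3-N2 double bond beside it.

One partner is `CC(=O)C=[N+]=[N-]`, labelled `CC(=O)[CH:3]=[N+:2]=[N-:9]`. Its reacting part is the chain of three atoms C3, N2, N9: C3 is the diazo carbon, N2 the central nitrogen with the formal plus charge, N9 the terminal nitrogen with the formal minus charge. C3 carries one hydrogen and an acetyl group, whose carbonyl carbon is bonded directly to it.

The other partner is `C=C(C)CC`, labelled `CC[C:5](C)=[CH2:1]`, an alkene with its double bond between C5 and C1. C1 is a bare methylene end with two hydrogens. C5 carries a methyl group and an ethyl group and has no hydrogen.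

Now the bonds. Two bonds form between the partners: C3-C5 forms, joining the diazo carbon to the substituted alkene carbon, and N9-C1 forms, joining the terminal nitrogen to the methylene end. In the same step C3-N2 drops to a single bond and C5-C1 drops to a single bond. The two nitrogens are drawn with a double bond between them in the reactant and in the product, and their formal charges are gone in the product.

The product is `CC[C@@]1(C)CN=N[C@@H]1C(C)=O`, labelled `CC[C@:5]1(C)[C@@H:3](C(C)=O)[N:2]=[N:9][CH2:1]1`: a neutral pyrazoline, a ring of three carbons and two adjacent nitrogens. The acetyl group stays on C3, which keeps its one hydrogen and is now a ring carbon beside N2. The methyl and ethyl groups stay on C5, now a quaternary ring carbon between C3 and C1. C1 is the ring methylene beside N9. The acetyl carbonyl is drawn unchanged, and C3 and C5 are both drawn as stereocentres.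

As drawn, this reaction is a 1,3-dipolar cycloaddition of a diazo compound to an alkene; a card of that class is counted over 55 such reactions that we have computed ourselves, each with a path that joins its two ends; all of them are computed here along the path that bonds the substituted carbon of the alkene to the carbon end of the dipole, pair a diazo compound with a 1,1-disubstituted alkene, and vary in the group on the diazo carbon and in the second group on the carbon that bears a methyl group. The level is ωB97M-V/def2-TZVP//B3LYP-D3(BJ)/def2-SVP in the gas phase, the energies are electronic, and a barrier counts from the separated molecules. The card's median barrier is 18.8 kcal/mol, and eight of ten of its barriers lie between 13.5 kcal/mol and 24.3 kcal/mol. With each member left out in turn, the median of the others misses its barrier by 3.3 kcal/mol on the mean and comes within two kcal/mol for 47% of them. Left out in its turn, this reaction is given 18.7 kcal/mol. Its calculated barrier is 21.9 kcal/mol. Among the card's barriers this one lies inside the span that holds eight of ten. At 3.2 kcal/mol too low, the estimate's miss is about as large as the card's mean error of 3.3 kcal/mol. At the saddle point, C3-C5: between 2.23 Å and 2.31 Å in eight of ten of the card's reactions, 2.27 Å by the card's estimate, 2.28 Å in the calculation; N9-C1: between 2.04 Å and 2.27 Å in eight of ten of the card's reactions, 2.12 Å by the card's estimate, 2.13 Å in the calculation. By how far its bonds have changed, this is an early transition state.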